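Notes to self, groups first, read off `CC(=O)N[c:4]1o[cH:7][cH:9][cH:2]1.c1coc(C[CH:6]=[O:1])c1>>CC(=O)N[C@@:4]12O[C@@H:7]([CH:9]=[CH:2]1)[C@H:6](Cc1ccco1)[O:1]2`. C4 is a furan carbon bonded to the ring oxygen and to the acetamide nitrogen. C7, the other carbon on that ring oxygen, carries a hydrogen. C2 and C9 are the two ring carbons between them, each with a hydrogen. On the other molecule, C6 is the aldehyde carbon, with its hydrogen, its oxygen O1 and a methylene group that links it to a second furan ring.

Two bonds form, C7-C6 and C4-O1. In the same step C9-C2 rises to a double bond, and C7-C9, C2-C4 and C6-O1 each drop to a single bond. The ring oxygen stays on C4 and C7 and now bridges them. The step drawn here, read from left to right, is a hetero-Diels-Alder reaction of a diene with a heterodienophile. In the calculation the transition state is exo, and its reacting atoms form a ring of six atoms.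

How high is the barrier of this step? Which kind of energy does a given figure belong to, and from which zero is it counted? One saddle point, several correct numbers, so keep the labels straight.

Convention for these notes: unless something else is named, an energy here is an electronic energy at ωB97M-V/def2-TZVP on geometries from B3LYP-D3(BJ)/def2-SVP in the gas phase and a barrier is counted from the separated molecules. The calculation finds a barrier of 16.5 kcal/mol above the separated molecules, in electronic energy at ωB97M-V/def2-TZVP//B3LYP-D3(BJ)/def2-SVP in the gas phase.

Now the kinds of energy, one at a time. First comes a barrier of 18.4 kcal/mol above the separated molecules, in electronic energy with zero-point energy at ωB97M-V/def2-TZVP//B3LYP-D3(BJ)/def2-SVP in the gas phase. Then comes a barrier of 17.6 kcal/mol above the separated molecules, in enthalpy at ωB97M-V/def2-TZVP//B3LYP-D3(BJ)/def2-SVP in the gas phase. The move to free energy brings a barrier of 32.2 kcal/mol above the separated molecules, in free energy (harmonic, 1 atm) at ωB97M-V/def2-TZVP//B3LYP-D3(BJ)/def2-SVP in the gas phase. The treatment of low modes gives a barrier of 33.1 kcal/mol above the separated molecules, in free energy (low modes after Grimme, 1 atm) at ωB97M-V/def2-TZVP//B3LYP-D3(BJ)/def2-SVP in the gas phase.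

The standard state fixes the reference concentration of each dissolved species, the amount per volume at which its free energy is counted. The harmonic version then stands at a barrier of 30.3 kcal/mol above the separated molecules, in free energy (harmonic, 1 M) at ωB97M-V/def2-TZVP//B3LYP-D3(BJ)/def2-SVP in the gas phase. The version with Grimme's low modes stands at a barrier of 31.2 kcal/mol above the separated molecules, in free energy (low modes after Grimme, 1 M) at ωB97M-V/def2-TZVP//B3LYP-D3(BJ)/def2-SVP in the gas phase.

Now the zero. Everything so far starts from the separated molecules. The other starting point is the complex that the two molecules form, the minimum at the reactant end of the path. The same saddle point has a barrier of 21.7 kcal/mol above the complex of the two partners, in electronic energy at ωB97M-V/def2-TZVP//B3LYP-D3(BJ)/def2-SVP in the gas phase. It also has a barrier of 25.9 kcal/mol above the complex of the two partners, in free energy (low modes after Grimme, 1 M) at ωB97M-V/def2-TZVP//B3LYP-D3(BJ)/def2-SVP in the gas phase.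

How far apart do the two zeros lie? Counted from the complex of the two partners the barrier in electronic energy at B3LYP-D3(BJ)/def2-SVP in the gas phase is 6.4 kcal/mol higher than counted from the separated molecules. The depth of the complex is no sharp number here: in a double-zeta basis close partners borrow each other's basis functions, and that lowers both the complex and the transition state by a few kcal/mol against the separated molecules.

Where does the step lead? The step shows a 7.9 kcal/mol reaction energy between the minima at the two ends of the path, in electronic energy at B3LYP-D3(BJ)/def2-SVP in the gas phase. The step has a 1.3 kcal/mol reaction energy between the minima at the two ends of the path, in electronic energy at ωB97M-V/def2-TZVP//B3LYP-D3(BJ)/def2-SVP in the gas phase.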